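`C=C[C:7]#[N+:4][O-:8].FC(F)(F)Oc1ccc([C:2]#[N:6])cc1`

A vinyl group sits on C7, the carbon of the nitrile oxide, and a benzene ring sits on C2, the carbon of the nitrile, with a trifluoromethoxy group on the ring position opposite C2. The reaction as drawn is `C=C[C:7]#[N+:4][O-:8].FC(F)(F)Oc1ccc([C:2]#[N:6])cc1>>C=C[c:7]1[n:4][o:8][c:2](-c2ccc(OC(F)(F)F)cc2)[n:6]1`. The step drawn here, read from left to right, is a 1,3-dipolar cycloaddition of a nitrile oxide to a nitrile. In `C=C[C:7]#[N+:4][O-:8]` the three reacting atoms form a chain: C7 is joined to N4 by a triple bond, and N4 is joined to O8 by a single bond. N4 bears a formal positive charge and O8 a formal negative charge. C7 has the vinyl group as its one further neighbour, and the carbon-carbon double bond of that group lies outside the reacting atoms and is drawn unchanged on both sides. In `[N:6]#[C:2]c1ccc(OC(F)(F)F)cc1` the reacting atoms are the two of the cyano group: C2 is joined to N6 by a triple bond, C2 has a carbon of the benzene ring as its further neighbour, and N6 is terminal. This molecule carries no formal charge. The trifluoromethoxy group is joined to the benzene ring through its oxygen atom, and its three fluorine atoms sit on the one carbon of that group. Two bonds form between the molecules. C7-N6 forms between the carbon end of the nitrile oxide and the nitrogen of the cyano group. O8-C2 forms between the oxygen end of the nitrile oxide and the carbon of the cyano group. C7-N4 drops to a double bond, and N6-C2 drops to a double bond. At the saddle point the reacting atoms C7, N4, O8, C2 and N6 form a ring of five atoms. In `C=C[c:7]1[n:4][o:8][c:2](-c2ccc(OC(F)(F)F)cc2)[n:6]1` the new oxadiazole ring is closed by C7-N6 and O8-C2, and the formal charges are gone. N4, O8 and N6 bear nothing outside the ring. C7 bears the vinyl group and C2 the benzene ring. Both barriers count from the separated molecules, at B3LYP-D3(BJ)/def2-SVP, with geometries and harmonic frequencies of that level, as ideal gases at 298.15 K and 1 atm each; in this class two molecules meet at the saddle point. The Gibbs free energy of activation is the electronic barrier plus the changes in zero-point energy and thermal enthalpy, plus the entropy term, which is minus the temperature times the change in entropy. A correction of +12.8 kcal/mol leads from 8.3 kcal/mol in electronic energy to 21.1 kcal/mol in free energy. By itself the entropy term is +12.5 kcal/mol: two molecules that moved freely are one unit at the saddle point, and that motion is now vibration. In the 56 reactions counted for this class the median correction is +12.7 kcal/mol, four in five from +11.7 kcal/mol to +13.6 kcal/mol; here it lies inside that range. Adding 12.7 kcal/mol to the electronic barrier of each of these reactions gave the one in free energy to within 1.0 kcal/mol in at least four cases in five: the margin to keep. Here: 8.3 kcal/mol plus 12.7 kcal/mol makes 21.0 kcal/mol, against 21.1 kcal/mol computed: 0.1 kcal/mol apart, inside the margin.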